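`N#C[C:4]([CH:8]=[CH2:7])=[CH2:1].CC(=O)/[CH:9]=[CH:2]/Cl`

Two new carbon-carbon bonds have to be made here: C7-C2 forms and C1-C9 forms. Nothing is cut outright. Within the diene `N#C[C:4]([CH:8]=[CH2:7])=[CH2:1]`, C7-C8 drops to a single bond and C4-C1 drops to a single bond, while C8-C4 rises to a double bond. Within the chloro enone `CC(=O)/[CH:9]=[CH:2]/Cl`, C2-C9 drops to a single bond. The product `CC(=O)[C@H:9]1[CH2:1][C:4](C#N)=[CH:8][CH2:7][C@@H:2]1Cl` is a cyclohexene that carries the cyano group on C4, the acetyl group on C9 and the chlorine on C2, with C9 and C2 as neighbouring stereocentres. At the transition state the reacting atoms form a ring of six atoms, the diene is s-cis and the approach is exo.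

For somebody who wants to plan with this step, the question is plain: how high is the climb to that saddle point? A second question comes right with it. If the same structures are handed to other methods, what does each of them say, and how many different values end up carrying the name of the barrier?

An energy means nothing until its terms are fixed, and for what comes next the level is ωB97M-V/def2-TZVP//B3LYP-D3(BJ)/def2-SVP in the gas phase and the energies are given in electronic energy, unless something else is named; a barrier is counted from the separated molecules. On those terms the saddle point stands at a barrier in electronic energy above the separated molecules at ωB97M-V/def2-TZVP//B3LYP-D3(BJ)/def2-SVP in the gas phase that comes to 17.5 kcal/mol.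

That is one reading of one geometry. Set side by side, keeping the structures of the saddle point and of the minima on both sides as B3LYP-D3(BJ)/def2-SVP gave them, the barrier in electronic energy above the separated molecules in the gas phase is 10.9 kcal/mol at B3LYP-D3(BJ)/def2-SVP, 14.4 kcal/mol at M06-2X/6-311+G(d,p), 16.7 kcal/mol at M06-2X/def2-TZVP, 15.7 kcal/mol at ωB97X-D/def2-SVP and 17.5 kcal/mol at ωB97M-V/def2-TZVP.

Each of the other readings can also be taken as a step away from the method that supplied the structures. With the split-valence range-separated functional, in electronic energy in the gas phase, the change from B3LYP-D3(BJ)/def2-SVP to ωB97X-D/def2-SVP//B3LYP-D3(BJ)/def2-SVP raises the barrier, counted from the separated molecules, by 4.8 kcal/mol. For the Minnesota functional with the Pople-type basis, in electronic energy in the gas phase, the change from B3LYP-D3(BJ)/def2-SVP to M06-2X/6-311+G(d,p)//B3LYP-D3(BJ)/def2-SVP raises the barrier, counted from the separated molecules, by 3.5 kcal/mol. With the same functional and the triple-zeta basis, in electronic energy in the gas phase, the change from B3LYP-D3(BJ)/def2-SVP to M06-2X/def2-TZVP//B3LYP-D3(BJ)/def2-SVP raises the barrier, counted from the separated molecules, by 5.8 kcal/mol.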